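`CC(=O)[C@H:8]([O:2][C:6](C)=[O:7])[CH2:1]C(C)C`

C8 carries an acetyl group and the ester oxygen O2, and its neighbour C1 carries an isopropyl group and the hydrogen H1. O2 is joined to C6, which also bears a methyl group and the carbonyl oxygen O7. The step as drawn is `CC(=O)[C@H:8]([O:2][C:6](C)=[O:7])[CH2:1]C(C)C>>C[C:6]([OH:7])=[O:2].CC(=O)/[CH:8]=[CH:1]\C(C)C`. The step drawn here, read from left to right, is an ester pyrolysis (syn elimination of an acid from a carboxylic or carbonic ester). Two bonds break, H1-C1 and C8-O2, and one forms, H1-O7. At the transition state the reacting atoms form a ring of six atoms.

The forecaster reasoned that H1-C1 and C8-O2 would both be partly broken at the saddle point. It reasoned that H1-O7 and the new pi bond would have only started to form. The acetyl group on C8 should help, since the emerging double bond would be conjugated with a ketone. The forecaster expected the isopropyl and acetyl groups on the same side of the double bond to eat into the conjugation gain. For the overall energy, the forecaster expected a step that costs energy. It reasoned that two sigma bonds would go for one pi bond and one new bond to oxygen. Conjugation with the ketone should lower that cost, but the cis geometry of the product should add some back.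

Now for numbers. The setting, unless another is named: electronic energy, ωB97M-V/def2-TZVP//B3LYP-D3(BJ)/def2-SVP, the gas phase, with a barrier measured from the reactant at its lowest located minimum. The calculation arrives at a barrier that comes to 54.3 kcal/mol in electronic energy above the reactant at its lowest located minimum at ωB97M-V/def2-TZVP//B3LYP-D3(BJ)/def2-SVP in the gas phase. The blind forecast of 42.0 kcal/mol for the barrier in electronic energy above the reactant at its lowest located minimum at ωB97M-V/def2-TZVP//B3LYP-D3(BJ)/def2-SVP in the gas phase proved 12.3 kcal/mol too low.

Counting zero-point energy, the climb becomes a barrier that comes to 50.2 kcal/mol in electronic energy with zero-point energy above the reactant at its lowest located minimum at ωB97M-V/def2-TZVP//B3LYP-D3(BJ)/def2-SVP in the gas phase. The enthalpy version is a barrier that comes to 50.1 kcal/mol in enthalpy above the reactant at its lowest located minimum at ωB97M-V/def2-TZVP//B3LYP-D3(BJ)/def2-SVP in the gas phase. Free energy comes next, with a barrier that comes to 50.9 kcal/mol in free energy (harmonic, 1 atm) above the reactant at its lowest located minimum at ωB97M-V/def2-TZVP//B3LYP-D3(BJ)/def2-SVP in the gas phase. For a dissolved species, the standard state of a free energy is the concentration to which its amount is referred. Treating the low modes differently and changing that reference gives a barrier that comes to 50.5 kcal/mol in free energy (low modes after Grimme, 1 M) above the reactant at its lowest located minimum at ωB97M-V/def2-TZVP//B3LYP-D3(BJ)/def2-SVP in the gas phase.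

The same saddle point and minima can be scored by other methods. With the saddle point and the minima on both sides kept as optimised at B3LYP-D3(BJ)/def2-SVP, the barrier in electronic energy above the reactant at its lowest located minimum in the gas phase comes to 48.0 kcal/mol at B3LYP-D3(BJ)/def2-SVP, 48.1 kcal/mol at B3LYP-D3(BJ)/def2-TZVP, 51.0 kcal/mol at PBE0-D3(BJ)/def2-TZVP, 54.5 kcal/mol at ωB97X-D/def2-TZVP and 54.3 kcal/mol at ωB97M-V/def2-TZVP.

The surroundings are the remaining change. At B3LYP-D3(BJ)/def2-SVP, in electronic energy, the SMD (solvation model based on density) continuum model of acetonitrile in place of the gas phase moves the barrier, counted from the reactant at its lowest located minimum, by 0.3 kcal/mol: the two values count as about the same.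

Now to where the step leads. The path ends with an 8.8 kcal/mol reaction energy in electronic energy between the minima at the two ends of the path at ωB97M-V/def2-TZVP//B3LYP-D3(BJ)/def2-SVP in the gas phase. The blind forecast of 13.0 kcal/mol for the reaction energy in electronic energy between the separate, relaxed molecules of the two sides at ωB97M-V/def2-TZVP//B3LYP-D3(BJ)/def2-SVP in the gas phase proved 3.7 kcal/mol too low.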